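`COC(=O)[N:6]=[N+:2]=[N-:5].C[CH:1]=[CH2:7]>>COC(=O)[N:6]1[N:2]=[N:5][C@H:1](C)[CH2:7]1`

`COC(=O)[N:6]=[N+:2]=[N-:5].CC(C)O[CH:1]=[CH2:7]>>COC(=O)[N:6]1[N:2]=[N:5][C@@H:1](OC(C)C)[CH2:7]1`

The two reactions drawn here belong to one class: read from left to right, each is a 1,3-dipolar cycloaddition of an azide to an alkene.

Same in both: the azide, a chain of N6, N2 and N5 with the ester group, a methoxycarbonyl unit, on N6. N2 carries the formal plus charge and N5 the formal minus, and N5 is the bare end of the chain. The alkene is propene in the methyl member and isopropyl vinyl ether in the isopropoxy member; in both, its double bond runs between C1 and C7, and C7 is a plain methylene end. For both reactions, two bonds form, N6-C7 and N5-C1, and none breaks. C7-C1 drops to a single bond, and N6-N2 drops to a single bond. The drawn products carry no formal charges. The one group that changes sits on C1: a methyl group in the methyl member, and an isopropoxy group, bound through its oxygen, in the isopropoxy member. C1 is itself one of the atoms that takes a new bond, so the changed group stands directly on a reacting atom. Each product is a five-membered ring running N6, N2, N5, C1, C7, three nitrogens and two carbons, with the ester group on N6 and the changed group on C1, now a stereocentre.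

Either member's barrier starts from the separated molecules; the numbers compared are electronic energies at B3LYP-D3(BJ)/def2-SVP; which barrier is the lower is said only for gaps over 1.0 kcal/mol; both media are asked on one set of geometries, optimised in the gas phase. The barriers in the gas phase are 13.9 kcal/mol for the methyl member and 16.2 kcal/mol for the isopropoxy member; the gap is 2.3 kcal/mol, and the lower barrier is the methyl member's. In a conductor-like polarizable continuum model of toluene the calculation gives 14.3 kcal/mol for the methyl member and 16.5 kcal/mol for the isopropoxy member; between the two lies a gap of 2.2 kcal/mol, the methyl member being the lower. With the change of medium the methyl member's barrier moves by +0.4 kcal/mol and the isopropoxy member's by +0.3 kcal/mol: the gap (the isopropoxy member's barrier less the methyl member's) goes from +2.3 kcal/mol to +2.2 kcal/mol and so moves by 0.1 kcal/mol. For the 490 pairs counted in this class, which 505 reactions make up, a barrier's move has a median size of 0.8 kcal/mol, a gap's move one of 0.3 kcal/mol, and eight of ten gaps move by no more than 0.6 kcal/mol; the order that is called in the gas phase, in 278 pairs, stands in the conductor-like model of toluene in 253, is turned round in none and is too close to call in 25; this pair is among those counted. As for a further pair of this class, the gap in the gas phase stands for the gap in the conductor-like model of toluene, give or take 0.6 kcal/mol in eight cases of ten; a barrier by itself moves by 0.8 kcal/mol in the median, at least twice as far as a gap (0.3 kcal/mol); these numbers are on the change of medium alone, not on how true the continuum model is. The gap of this pair moves by 0.1 kcal/mol, which lies within the 0.6 kcal/mol of eight in ten; the methyl member has the lower barrier in the gas phase and in the conductor-like model of toluene alike: the order holds.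

How often such an estimate holds was counted on some computed cases of the class; for further cases it may hold less often.

B3LYP-D3(BJ)/def2-SVP puts the gas-phase barriers too low: on the same geometries ωB97M-V/def2-TZVP gives 21.1 kcal/mol for the methyl member and 23.8 kcal/mol for the isopropoxy member.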